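The forecaster pictured a single cyclic group transfer on seeing these structures. The reaction as drawn is `C[CH:8](C)[C:4](=O)[NH2:6].[CH2:1]=[CH2:3]>>C[CH:8](C)[CH2:3][CH3:1].O=[C:4]=[NH:6]`. Partner A is `C[CH:8](C)[C:4]([NH2:6])=O`, which bears C4, H6, N6 and C8, and partner B is `[CH2:1]=[CH2:3]`, which bears C1 and C3. In partner A, C4 carries the carbonyl oxygen, N6 and C8. C8 carries two methyl groups, and H6 is one of the two hydrogens on N6. In partner B, C1 and C3 are joined by the double bond. The bonds C1-H6 and C8-C3 form, the bonds H6-N6 and C8-C4 break, C3-C1 drops to a single bond, and N6-C4 rises to a double bond. The reacting atoms C1, H6, N6, C4, C8 and C3 form a ring of six atoms at the transition state.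

The forecaster reasoned that C8 would have to be partly bonded to C4 and C3 at once. The forecaster thought a migrating saturated carbon would be far worse at bridging than a hydrogen. Its orbital should be directional and unable to form a good three-center arrangement. The transition state should pay heavily for that. The forecaster judged that the carbonyl group and the nitrogen lone pair would help only modestly as the bond from C8 to C4 lengthened. The two methyl groups on C8 were thought to add a little stabilization of the migrating carbon. The alkene was thought to be an unactivated partner with no polarization to lower the barrier. The forecaster concluded that the barrier would carry all of that cost. The forecaster guessed stretched lengths for C8-C4 and for C8-C3. The forecaster reasoned that bond making and breaking at C8 would keep pace, so the transition state should sit near the middle of the path.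

The energies come next. What follows is electronic energy at ωB97M-V/def2-TZVP on geometries from B3LYP-D3(BJ)/def2-SVP in the gas phase wherever nothing else is named, with each barrier counted from the complex of the two partners. Starting from the separated molecules, the climb comes out as an 84.2 kcal/mol barrier in electronic energy above the separated molecules at B3LYP-D3(BJ)/def2-SVP in the gas phase. Starting from the complex, the calculation gives a 94.2 kcal/mol barrier in electronic energy above the complex of the two partners at ωB97M-V/def2-TZVP//B3LYP-D3(BJ)/def2-SVP in the gas phase. The blind forecast of 70.0 kcal/mol for the barrier in electronic energy above the complex of the two partners at ωB97M-V/def2-TZVP//B3LYP-D3(BJ)/def2-SVP in the gas phase lies 24.2 kcal/mol under the calculated value. Across the whole step stands a -9.5 kcal/mol reaction energy in electronic energy between the minima at the two ends of the path at ωB97M-V/def2-TZVP//B3LYP-D3(BJ)/def2-SVP in the gas phase.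

What does deforming the two molecules cost at the saddle point? The electronic distortion energy of partner B at B3LYP-D3(BJ)/def2-SVP in the gas phase, 16.9 kcal/mol, is smaller than that of partner A, 108.3 kcal/mol. Against that cost stands an electronic interaction energy of -41.1 kcal/mol between the two distorted partners at the transition state at B3LYP-D3(BJ)/def2-SVP in the gas phase. The frontier orbitals of partner A are the HOMO of partner A at -6.7 eV at B3LYP-D3(BJ)/def2-SVP and the LUMO of partner A at 0.9 eV at B3LYP-D3(BJ)/def2-SVP. Those of partner B are the HOMO of partner B at -7.5 eV at B3LYP-D3(BJ)/def2-SVP and the LUMO of partner B at 0.1 eV at B3LYP-D3(BJ)/def2-SVP. Across the two molecules, the gap from the HOMO of partner A to the LUMO of partner B at B3LYP-D3(BJ)/def2-SVP, 6.9 eV, is smaller than the gap from the HOMO of partner B to the LUMO of partner A at B3LYP-D3(BJ)/def2-SVP, 8.4 eV.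

The geometry of the saddle point is the next question, and with it the electron distribution. By bond order is meant the Wiberg bond order in the IAO basis, by charge the IAO charge, at B3LYP-D3(BJ)/def2-SVP. The path begins with C8-C4 measuring 1.54 Å at the reactant end of the path and comes to C8-C4 measuring 1.85 Å at the transition state. The forecast of 2.10 Å for C8-C4 is 0.25 Å longer than the calculated value. The optimised saddle point has C8-C3 measuring 2.28 Å, and the path closes with C8-C3 measuring 1.54 Å at the product end of the path. The blind forecast of 2.20 Å for C8-C3 at the transition state is 0.08 Å shorter than the calculated value and counts as a hit. The migrating hydrogen starts with H6-N6 measuring 1.01 Å at the reactant end of the path and comes to H6-N6 measuring 1.55 Å at the transition state. On the receiving carbon the saddle point has C1-H6 measuring 1.23 Å, and the path closes with C1-H6 measuring 1.10 Å at the product end of the path.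

The two alkene carbons carry the charge changes of partner B. One begins with -0.27 e on C3 at the reactant end of the path and comes to -0.11 e on C3 at the transition state. The other begins with -0.28 e on C1 at the reactant end of the path and comes to -0.42 e on C1 at the transition state. Between the two molecules, partner A has taken up 0.08 e of charge at the transition state, and partner B has given up 0.08 e of charge at the transition state.

Bond orders give a second measure of the same structure. The bond order of C8-C3 at the transition state, 0.36, is smaller than that of C1-H6, 0.62, and the bond order of C8-C4 at the transition state, 0.55, is larger than that of H6-N6, 0.26. The two bonds that change only in order show N6-C4 with a bond order of 1.53 at the transition state and C3-C1 with a bond order of 1.31. How far has each bond come? C1-H6 has covered 64% of the way to its product bond order, and C8-C3 has covered 36% of the way to its product bond order. On the breaking side, H6-N6 has covered 71% of the way to its product bond order, and C8-C4 has covered 42% of the way to its product bond order. The four forming and breaking bonds have made 53% of their change in bond order on average. Now the place of the saddle point on the path. The blind forecast that the transition state would be central holds: the saddle point is central.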